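`Cc1nc(-c2c[nH]c([CH:2]=[O:1])c2)cs1.[RuH2:3]<-1<-2(<-[NH:5](CC[P]1(C(C)C)C(C)C)CC[P]2(C(C)C)C(C)C)<-[C-]#[O+]`

Start with the organic partner: a pyrrole aldehyde. The formyl carbon C2, double-bonded to O1, is bound to the pyrrole carbon next to the ring nitrogen, and that nitrogen keeps its hydrogen. Elsewhere on the pyrrole sits a methylthiazole group, which the drawing leaves untouched from start to end. Here is the whole step: `Cc1nc(-c2c[nH]c([CH:2]=[O:1])c2)cs1.[RuH2:3]<-1<-2(<-[NH:5](CC[P]1(C(C)C)C(C)C)CC[P]2(C(C)C)C(C)C)<-[C-]#[O+]>>Cc1nc(-c2c[nH]c([CH2:2][O-:1])c2)cs1.[RuH+:3]<-1<-2(<-[P](C(C)C)(C(C)C)CC[NH:5]1CC[P]2(C(C)C)C(C)C)<-[C-]#[O+]`

The step is the shift of a hydride from a pincer complex of ruthenium to a carbonyl group, as far as the ion pair. The atom to follow first is H3. As drawn, C2-H3 forms, and Ru3-H3 breaks. The neural network potential OrbMol v2 gave both geometries and energies.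

Now for what sits on the metal. At the start Ru3 bears carbon monoxide and an amine pincer with two diisopropylphosphino arms. Ru3 also holds H3 and a second hydride, and the pincer nitrogen N5 holds H5. In the final drawing, C2 is an alkoxide carbon carrying the former H3, O1 has the negative charge, and Ru3 has the positive one, with its second hydride and its carbon monoxide still in place.

The drawing leaves a few things open, though. Do the aldehyde and the complex already sit together before H3 moves? What do the bonds around H3 measure at the transition state? Where does H5 end up, on N5 or on O1? And is H3 fully free of Ru3 once it sits on C2?

Take the reactant form first. At the start the two molecules form a single complex. No bond lengths are given for the start and the end, as too few were checked.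

Next comes the transition state, the heart of the step. Ru3-H3 reads 1.76 Å at the transition state, and C2-H3 is 1.63 Å at the transition state. Now the second hydrogen to watch. O1···H5 stands at 1.84 Å at the saddle, while N5-H5 is 1.03 Å at the saddle. O1-C2 stands at 1.26 Å at the transition state, and Ru3-N5 is 2.18 Å in the transition structure. At the saddle point the angle Ru3-H3-C2 comes to 143°, and at the saddle point the angle N5-H5-O1 comes to 155°.

Last comes the product form. At the end H5 is still on N5 and holds O1, and the two ions lie together as a pair. At the end H3 still bridges to Ru3, a contact that is not drawn.

On to the energies. OrbMol v2 aims to copy ωB97M-V/def2-TZVPD, and a small network taught at that level on similar steps corrected the electronic energies. Zero-point energy is left out of the electronic energies, while a hydrogen moves in this step. The scale is gas-phase electronic energy, from the starting form. The step costs a climb of 6.6 kcal/mol to the saddle point. The barrier counts from a single arrangement and conformer of the partners, and a lower one is not ruled out. Counted from the start, the final form is 1.6 kcal/mol higher. Only this one step of the cycle was computed.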